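The ring of atoms in which the bonds change comes from two small molecules, and the reaction as drawn is `C[Si](C)(C)[N:3]=[N+:4]=[N-:7].CC[C:5]#[CH:1]>>CC[c:5]1[n:3]([Si](C)(C)C)[n:4][n:7][cH:1]1`. At the transition state the reacting atoms form a ring of five: N3, N4 and N7 from one molecule, C5 and C1 from the other.

What does each molecule bring to that ring? The azide `C[Si](C)(C)[N:3]=[N+:4]=[N-:7]` brings a chain of three nitrogens, drawn with a double bond on each side of N4. N4 bears a formal positive charge and N7 a formal negative charge. The trimethylsilyl group stands on N3, at one end of the chain, and N7 at the other end carries no substituent. The alkyne `[CH:1]#[C:5]CC` brings the triple bond C5-C1. C5 bears the ethyl group and C1, the terminal carbon, bears a hydrogen.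

Which new bonds join the two molecules? Two bonds form in the same step, one at each end of the chain: N3-C5 and N7-C1. N4, the middle atom, stays bonded to its two nitrogens alone. The nitrogen with the silyl group meets the carbon with the ethyl group, so these two groups end on neighbouring ring atoms.

What becomes of the bonds already present? No bond breaks. As drawn, the product `CC[c:5]1[cH:1][n:7][n:4][n:3]1[Si](C)(C)C` has a ring of five atoms, with N3, N4, N7, C1 and C5 in that order around it. N3-N4, N4-N7 and C5-C1 all remain as ring bonds. The hydrogen remains on C1, and the product as drawn carries no formal charges.

How high is the barrier of this step?

Each number in a solvent rests on single points at the gas-phase geometries, in electronic energy at B3LYP-D3(BJ)/def2-SVP, and is set against the gas phase; the barrier is counted from the complex of the two partners; up to 0.5 kcal/mol counts as about the same. For the step that joins the azide to the alkyne, the calculation gives a barrier of 22.6 kcal/mol in the gas phase.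

In acetonitrile the conductor-like model raises the barrier by 0.8 kcal/mol and SMD raises it by 0.1 kcal/mol: the second counts as about the same as in the gas phase. In toluene the conductor-like model raises the barrier by 0.5 kcal/mol and SMD lowers it by 0.4 kcal/mol: both count as about the same as in the gas phase. In the conductor-like model the barrier comes out about the same in acetonitrile and in toluene: 0.3 kcal/mol apart.

Charges are IAO charges. The labelled atoms are N3, N4 and N7 of the azide chain and C5 and C1 of the alkyne: N3-C5 and N7-C1 form at them, and N3-N4, N4-N7 and C5-C1 remain as bonds that change in order. Signs aside, the labelled atoms bear 0.30 e less charge at the transition state than at the reactant end of the path. Take 100 steps computed alike whose labelled atoms bear over 0.10 e less charge, signs aside, at the transition state: acetonitrile in the conductor-like model lowers the barrier in 31 of them, leaves it about the same in 36 and raises it in 33; this step is among the 33 with the higher barrier; in SMD acetonitrile leaves this step's barrier about the same.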